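`Br[C:2]([CH:7]=[CH2:3])=[CH2:4].COC(=O)[CH:8]=[O:9]`

Look at the ring of six atoms in which the bonds change: C3, C7, C2, C4, O9 and C8. Four of them come from the diene `[CH2:3]=[CH:7][C:2](=[CH2:4])Br`, and two come from a carbonyl partner. The new bonds are C3-C8 and C4-O9, and they close that ring. C7-C2 rises to a double bond, while C3-C7, C2-C4 and C8-O9 drop to single bonds.

Now make one change. In one reaction the partner is `COC(=O)[CH:8]=[O:9]`, with a methoxycarbonyl group on C8. In the other it is `[O:9]=[CH:8]C1CC1`, with a cyclopropyl group on C8. The diene stays as it is. Where does the change sit? Directly on a reacting atom: C3-C8 forms at C8, the atom that carries the group.

That leaves you with three questions. How high is the barrier in each member? What happens at C3-C8, the new bond on the changed atom? And what happens at C4-O9, the new bond that starts from the neighbour of C8?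

Take the barrier. The level is ωB97M-V/def2-TZVP//B3LYP-D3(BJ)/def2-SVP in the gas phase and the energies are given in electronic energy, unless something else is named; a barrier is counted from the separated molecules. The members are compared by their exo transition states, and the endo ones are left out. For this pair, from the cyclopropyl member to the methoxycarbonyl member the barrier in electronic energy above the separated molecules at ωB97M-V/def2-TZVP//B3LYP-D3(BJ)/def2-SVP in the gas phase goes down by 10.6 kcal/mol, from 30.8 kcal/mol to 20.2 kcal/mol.

Now look inside each transition state. Bond orders are Wiberg bond orders in the IAO basis, at B3LYP-D3(BJ)/def2-SVP. Begin at the changed atom: how long is C3-C8 in each member? C3-C8 at the transition state of the cyclopropyl member, 2.10 Å, is shorter than that bond at the transition state of the methoxycarbonyl member, 2.15 Å. And C4-O9? The calculation has 2.15 Å for C3-C8 and 1.97 Å for C4-O9 at the transition state of the methoxycarbonyl member, beside 2.10 Å for C3-C8 and 1.97 Å for C4-O9 at the transition state of the cyclopropyl member. How do the remaining measures of the two bonds compare? The two members are about the same in the C4-O9 distance, the share of its change in bond order that C3-C8 has made and the share of its change in bond order that C4-O9 has made, all at the transition state.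

Which of the two new bonds has come further within each member? At the transition state of the methoxycarbonyl member, C3-C8 and C4-O9 are about equally far along, and at the transition state of the cyclopropyl member, C3-C8 and C4-O9 are about equally far along. Where on the path does the saddle point stand? The transition state is central in both members.

Where does each step end? The methoxycarbonyl member gives `COC(=O)[C@H]1CC=C(Br)CO1`, and the cyclopropyl member gives `BrC1=CC[C@@H](C2CC2)OC1`. The reaction energy in electronic energy between the separate, relaxed molecules of the two sides at ωB97M-V/def2-TZVP//B3LYP-D3(BJ)/def2-SVP in the gas phase for the methoxycarbonyl member, -33.5 kcal/mol, is lower than that for the cyclopropyl member, -25.5 kcal/mol.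

One last question: how does the pair of barriers look at the level of the geometries? The barrier in electronic energy above the separated molecules at B3LYP-D3(BJ)/def2-SVP in the gas phase for the methoxycarbonyl member, 14.1 kcal/mol, is lower than that for the cyclopropyl member, 26.0 kcal/mol.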